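In `C[B:5](C)[CH2:3]/[CH:2]=[CH:8]/F>>C[B:5](C)[C@H:8](F)[CH:2]=[CH2:3]` B5-C8 forms. In the same step B5-C3 breaks. As drawn, from left to right, this step is a 1,3-borotropic shift of an allylboron compound.

The reactant, `C[B:5](C)[CH2:3]/[CH:2]=[CH:8]/F`, is built on a chain of three carbons, C3, C2 and C8, with B5 attached at the C3 end. Besides C3, the boron atom carries two methyl groups, which gives it three substituents and no formal charge. C3 is a methylene carbon with two hydrogens, joined by single bonds to B5 and to C2. C2 carries one hydrogen and is joined to C8 by the double bond of the drawing. C8, at the other end of the chain, carries one hydrogen and the fluorine atom.

In the product, `[CH2:3]=[CH:2][C@@H:8](F)[B:5](C)C`, B5 stands on C8 and carries the same two methyl groups, so boron again has three substituents. C8 now bears four different groups, namely B5, the fluorine atom, one hydrogen and C2, and the product is drawn with a defined configuration at that carbon. C3 is now a terminal methylene group with its two hydrogens. In the same step, C3-C2 rises to a double bond and C2-C8 drops to a single bond.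

The carbon that receives the boron is therefore the carbon that bears the fluorine atom, while the carbon that gives up the boron bears hydrogens alone besides its neighbour in the chain. The bonds to the methyl groups, to the fluorine atom and to the hydrogens are the same on both sides of the drawing. Both structures are neutral, and they are isomers: one molecule enters the step and one leaves it, with every atom retained.

The drawings give the connectivity at the two ends of the step. How far B5-C8 and B5-C3 have changed at the saddle point stands outside them, and the path followed from that saddle point down to both ends addresses it.

A bond's progress is the share made of its change in Wiberg bond order from end to end of the path; the energies, electronic, in the gas phase, at B3LYP-D3(BJ)/def2-SVP, count from the minimum at the reactant end of the path. The step has a barrier of 17.5 kcal/mol and a reaction energy of +2.5 kcal/mol. At the saddle point B5-C8 measures 1.75 Å (bond order 0.64) and B5-C3 measures 1.89 Å (bond order 0.53). At the saddle point the two forming and breaking bonds have come 56% of their way on the mean; its class, 135 steps computed alike, has a median of 54%, with eight of ten from 49% to 59%: this step lies inside that span. These steps split at their median reaction energy, +4.5 kcal/mol: the less uphill half has its saddle points at a median of 52%, the other half at 54%: 2 points apart, the less uphill half the less far along, but step by step the tie is weak (a correlation of +0.49 between reaction energy and progress; under +0.50): in this class the two halves do not part clearly; this step is of the less uphill half. Three classes computed alike, in the order of their median reaction energies, each with that median and with the median of how far the bonds have come at its saddle points: a 1,3-dipolar cycloaddition of a nitrile ylide to an alkyne, 69 steps: -89.7 kcal/mol, 17%; a 1,3-dipolar cycloaddition of a nitrile oxide to an alkene, 1,479 steps: -34.6 kcal/mol, 26%; this step's class, 135 steps: +4.5 kcal/mol, 54%. Within 5 points of the median of this step's class: there lie eight of ten or more of its steps, and so much a next step of the class has to allow for. At the more reliable ωB97M-V/def2-TZVP the median reaction energy for the 1,3-dipolar cycloaddition of a nitrile oxide to an alkene would be about -45 kcal/mol in place of -34.6 kcal/mol.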